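On seeing `[OH:4][C@H]1c2cc(OC)c(OC)c(c2CO[C@@H]1C)O.O=[C:2](C)[n+:6]1ccc(cc1)N(C)C.CC(=O)[O-:9]>>c12cc(c(OC)c(O)c1CO[C@H](C)[C@H]2[O:4][C:2](C)=O)OC.[OH:9]C(C)=O.c1c(N(C)C)cc[n:6]c1`, the forecaster thought that the acetyl dimethylaminopyridinium should be highly electrophilic.

The change drawn is an acyl transfer from an acyl pyridinium ion to an alcohol, with a carboxylate taking the proton.

O4 is the hydroxyl oxygen of the substrate and carries H4. C2 is the carbonyl carbon of the acetyl dimethylaminopyridinium and is bonded to the ring nitrogen N6, which bears the formal positive charge. O9 is an oxygen of the acetate, which bears the negative charge. Between reactants and products, O4-C2 and H4-O9 form, while C2-N6 and O4-H4 break.

How high should the barrier be? The forecaster reasoned that the leaving group would be excellent. It thought that the dimethylamino group would temper the electrophilic carbon somewhat. The forecaster argued that acetate should be a strong base in the gas phase. It reasoned that the alcohol would become much more nucleophilic as it lost H4. The reactants were expected to lie together as a tight, well stabilised ion pair. The forecaster expected charge neutralisation to give a strong driving force. The main cost was expected to lie in the reorganisation needed to bring the three partners into line. The forecaster concluded with one figure for the barrier.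

Where should the proton stand at the saddle point? The forecaster reasoned that the basicity of acetate in the gas phase should pull H4 across towards O9. It argued that O4 would become a strong nucleophile only with substantial alkoxide character. The forecaster expected H4 to sit somewhat closer to O9 than to O4, with O4-H4 clearly stretched. It concluded with one figure for each of these two distances.

OrbMol v2 (a neural network potential) gave the energies and coordinates. The potential was trained to match ωB97M-V with def2-TZVPD. A small network taught on like steps at the potential's target DFT level corrected each electronic energy. The scale is gas-phase electronic energy, from the minimum at the start of the path; in that minimum the molecules form one complex.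

What is the barrier? The computation finds a barrier that comes to 7.8 kcal/mol, and the blind guess of 9.0 kcal/mol for the barrier came out 1.2 kcal/mol too high. The step as a whole has an energy change of -19.4 kcal/mol from one end of the path to the other, with the products still together as one complex. Just one starting arrangement and conformer of the partners was followed.

How far have the bonds changed? Bond orders are of Wiberg's kind, taken from GFN2-xTB. The bond to the ring nitrogen offers C2-N6 measuring 1.45 Å in the path's first minimum beside C2-N6 of length 1.50 Å at the saddle point. The bond from O4 to the acetyl carbon offers O4-C2 measuring 2.09 Å at the saddle point beside O4-C2 of length 1.35 Å at the product end of the path. The computed bond orders at this carbon are an O4-C2 bond order of 0.27 at the saddle and a C2-N6 bond order of 0.86.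

What of the proton on the acetate side? The new partner O9 appears with H4-O9 at 0.98 Å at the product end. The computed structure of the saddle point has an H4-O9 bond order of 0.55 at the saddle point. Its geometry has H4-O9 measuring 1.11 Å in the transition structure, and the forecast of 1.14 Å for H4-O9 was 0.03 Å too long.

What of the oxygen that gives up H4? O4 appears with O4-H4 of length 1.00 Å at the reactant end of the path. The saddle point carries an O4-H4 bond order of 0.28. Its geometry has an O4-H4 distance of 1.34 Å at the saddle point, and the forecast of 1.28 Å for O4-H4 proved 0.06 Å too short. Zero-point energy is missing from the electronic energies, and a hydrogen moves in this step. The drawing leaves out a hydrogen bond from the former H4 to a bridging oxygen (five bonds from O4), present at the end. At the end of this path the pyridine has left the carbon; a shallow tetrahedral adduct on the way is not ruled out at the reference level.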